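`O=[C:7]=[CH:1]Cl.COC(OC)[CH:6]=[O:9]>>COC(OC)[C@@H:6]1[C@H:1](Cl)[C:7](=O)[O:9]1`

`O=[C:7]=[CH:1]F.COC(OC)[CH:6]=[O:9]>>COC(OC)[C@H:6]1[C@@H:1](F)[C:7](=O)[O:9]1`

The two reactions drawn here belong to one class: read from left to right, each is a [2+2] cycloaddition of a ketene with a carbonyl compound to a beta-lactone.

The aldehyde partner stays the same in the chloro member and the fluoro member. Its carbonyl carbon is C6 and its carbonyl oxygen is O9, and C6 also carries one hydrogen and a carbon with two methoxy groups on it. The other partner in each member is a ketene. Its carbon C7 holds a doubly bonded oxygen and is double-bonded in turn to C1, which carries one hydrogen and a halogen. The bond changes are the same in both members. Two bonds form: C1-C6 and C7-O9. C1-C7 drops to a single bond, and C6-O9 drops to a single bond. Nothing comes away from either molecule, so every atom of both partners ends up in the product. The one group that changes is the halogen: chlorine in the chloro member, fluorine in the fluoro member. It sits directly on C1, an atom that gains a bond. Each product is a four-membered ring of three carbons and one oxygen. Around that ring the atoms run C1, C6, O9, C7 and back to C1, with the halogen on C1, the carbon with the two methoxy groups on C6, and the outer carbonyl oxygen on C7.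

The geometries come from B3LYP-D3(BJ)/def2-SVP for both levels; for either member a barrier is the height above the separated molecules; every barrier below is an electronic energy in the gas phase; a gap is called only where it is larger than 1.0 kcal/mol. At M06-2X/def2-TZVP, the chloro member has a barrier of 19.3 kcal/mol and the fluoro member one of 12.6 kcal/mol; the fluoro member's is the lower by 6.7 kcal/mol. At ωB97M-V/def2-TZVP one finds a barrier of 17.9 kcal/mol for the chloro member and of 11.4 kcal/mol for the fluoro member; the fluoro member's is the lower by 6.5 kcal/mol. Going from M06-2X/def2-TZVP to ωB97M-V/def2-TZVP, the barrier of the chloro member moves by -1.4 kcal/mol, that of the fluoro member by -1.2 kcal/mol; the gap between the two, counted as the fluoro member's barrier less the chloro member's, changes from -6.7 kcal/mol to -6.5 kcal/mol, by 0.2 kcal/mol. For the 461 pairs counted in this class, which 357 reactions make up, the median size of a barrier's move is 1.0 kcal/mol, that of a gap's move 0.2 kcal/mol; 0.6 kcal/mol or less holds for eight of ten gaps; 335 of the pairs have a gap that is called at M06-2X/def2-TZVP: at ωB97M-V/def2-TZVP the order is kept in 322 of these, turned round in none and too close to call in 13; the count holds this pair too. As for a further pair of this class, carry the gap over from M06-2X/def2-TZVP to ωB97M-V/def2-TZVP unchanged and allow 0.6 kcal/mol, which covers eight cases of ten; the barriers themselves move at least twice as far: 1.0 kcal/mol in the median against 0.2 kcal/mol; how true either level is lies outside these numbers. The gap of this pair moves by 0.2 kcal/mol, which lies within the 0.6 kcal/mol of eight in ten; the order of the two holds, with the fluoro member the lower at M06-2X/def2-TZVP as at ωB97M-V/def2-TZVP.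

How often such an estimate holds was counted on some computed cases of the class; for further cases it may hold less often.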